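`CC(C)(c1cccc(Cl)c1)[C:5]#[CH:7].C[S:1][OH:6]>>CC(C)(c1cccc(Cl)c1)[C:5](=[CH2:7])[S@@:1](C)=[O:6]`

`CC(C)(C1OCCO1)[C:5]#[CH:7].C[S:1][OH:6]>>CC(C)(C1OCCO1)[C:5](=[CH2:7])[S@:1](C)=[O:6]`

The two reactions drawn here belong to one class: read from left to right, each is a syn addition of a sulfenic acid to an alkyne over five centres, giving the vinyl sulfoxide.

The 3-chlorophenyl member and the 1,3-dioxolan-2-yl member differ in one group: the first carries a benzene ring with a chlorine atom meta to its point of attachment, and the second a saturated five-membered ring with two oxygen atoms, attached through the carbon between those oxygens. In each member this group stands on a carbon that also carries two methyl groups and is bonded to C5. The changed group therefore lies one atom beyond the neighbour of C5, and none of the bonds that change lies within it. The alkyne is terminal: C5 is its inner carbon and C7 its outer carbon, which carries one hydrogen. The partner in both reactions is the same sulfenic acid, with a methyl group and O6 on S1 and the hydrogen H6 on O6. In both reactions two bonds form and one breaks: C7-H6 forms, C5-S1 forms and O6-H6 breaks. C7-C5, a triple bond in the alkyne, is a double bond in the product, and S1-O6 goes from a single to a double bond. S1 keeps O6 and its methyl group. Each product thus has a terminal methylene group at C7, and C5 carries the sulfoxide sulfur S1 beside the carbon with the two methyl groups and the changed group.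

Two barriers that lie 1.0 kcal/mol or less apart count as too close to call; the level B3LYP-D3(BJ)/def2-SVP and the gas phase apply to every barrier here; each structure is optimised at B3LYP-D3(BJ)/def2-SVP, and the harmonic frequencies are computed on it at the same level; both members' barriers are counted from the separated molecules; a free energy here means 298.15 K and an ideal gas at 1 atm for every molecule; the free energy, unlike the electronic energy, counts that two separate molecules give up free motion to reach one saddle point. The 3-chlorophenyl member comes to a barrier of 3.2 kcal/mol in electronic energy, the 1,3-dioxolan-2-yl member to one of 5.3 kcal/mol: the two lie 2.1 kcal/mol apart, and the 3-chlorophenyl member has the lower barrier. In free energy the barrier is 15.8 kcal/mol for the 3-chlorophenyl member and 17.4 kcal/mol for the 1,3-dioxolan-2-yl member; the 3-chlorophenyl member's is the lower by 1.6 kcal/mol. The barriers move by +12.6 kcal/mol for the 3-chlorophenyl member and by +12.1 kcal/mol for the 1,3-dioxolan-2-yl member between electronic energy and free energy; taken as the 1,3-dioxolan-2-yl member's barrier less the 3-chlorophenyl member's, the gap is +2.1 kcal/mol in electronic energy and +1.6 kcal/mol in free energy, a move of 0.5 kcal/mol. Across 274 counted pairs of 197 reactions in this class, the same change of the kind of energy moves a barrier by 10.3 kcal/mol in the median and a pair's gap by 0.3 kcal/mol, sizes without sign; eight of ten gaps move by 0.7 kcal/mol or less; of the 119 pairs whose gap is called in electronic energy, the order in free energy is the same in 101, the reverse in none and too close to call in 18; the count takes in this pair too. Where a further pair of the class comes in, what the gap is in electronic energy serves as the estimate in free energy, and eight of ten stay within 0.7 kcal/mol of that; the barriers themselves move at least twice as far: 10.3 kcal/mol in the median against 0.3 kcal/mol; these numbers leave aside how near the harmonic treatment comes to the truth. The gap of this pair moves by 0.5 kcal/mol, which lies within the 0.7 kcal/mol that covers eight cases of ten; and the order stands: the lower barrier is the 3-chlorophenyl member's in electronic energy and in free energy.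

How often such an estimate holds was counted on some computed cases of the class; for further cases it may hold less often.

With the geometries unchanged, a better level, ωB97M-V/def2-TZVP, gives electronic barriers of 9.5 kcal/mol for the 3-chlorophenyl member and 12.8 kcal/mol for the 1,3-dioxolan-2-yl member.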